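Look at the starting molecule with me, `C[C:2](=[CH:4]/N)/[C:5](O)=[CH:6]\C`, and read the groups off the reacting carbons. C4 is a chain end that carries the amino group. C2, next to it, carries a methyl group. C5 carries the hydroxy group, and C6, the other chain end, carries a methyl group. The four carbons lie in a row, C4, C2, C5, C6, with double bonds drawn at both outer positions and a single bond in the middle.

What has to happen to reach `C[C:2]1=[C:5](O)[C@@H:6](C)[C@@H:4]1N`? The two chain ends join: C4-C6 forms. C2-C4 drops to a single bond, C5-C6 drops to a single bond, and C5-C2 rises to a double bond. At the saddle point the reacting atoms form a ring of four atoms. You can also see that C4 and C6 each become a stereocentre in the product, one bearing the amino group and the other a methyl group.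

The saddle point and the minima on both sides of it were optimised at B3LYP-D3(BJ)/def2-SVP; every other level named below is a single point on those geometries. Now the questions. How high is the climb at the geometry's own level? What number does each of the other levels give for the same step? And how many kilocalories separate them?

To speak about energies you need a convention: what follows is electronic energy at B3LYP-D3(BJ)/def2-SVP in the gas phase wherever nothing else is named, with each barrier counted from the minimum at the reactant end of the path.

For the barriers, the calculation tells you that on the geometries optimised at B3LYP-D3(BJ)/def2-SVP, the saddle point's and those of the minima on both sides, the barrier in electronic energy above the minimum at the reactant end of the path in the gas phase comes to 48.9 kcal/mol at B3LYP-D3(BJ)/def2-SVP, 48.7 kcal/mol at B3LYP/def2-SVP and 52.1 kcal/mol at ωB97M-V/def2-TZVP.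

What about the energy of the ring-closed product against the open chain? The geometry's own level gives a reaction energy in electronic energy between the minima at the two ends of the path at B3LYP-D3(BJ)/def2-SVP in the gas phase that comes to 11.0 kcal/mol. Taking the dispersion term away, you get a reaction energy in electronic energy between the minima at the two ends of the path at B3LYP/def2-SVP//B3LYP-D3(BJ)/def2-SVP in the gas phase that comes to 10.0 kcal/mol. The third level gives a reaction energy in electronic energy between the minima at the two ends of the path at ωB97M-V/def2-TZVP//B3LYP-D3(BJ)/def2-SVP in the gas phase that comes to 7.5 kcal/mol.

Now set the barriers against the geometry's own level, in the same order. As the calculation has it, at B3LYP-D3(BJ)/def2-SVP, in electronic energy, the D3(BJ) dispersion term moves the barrier, counted from the minimum at the reactant end of the path, by 0.2 kcal/mol, which counts as about the same. For the third level, the calculation finds that going from B3LYP-D3(BJ)/def2-SVP to ωB97M-V/def2-TZVP//B3LYP-D3(BJ)/def2-SVP, in electronic energy in the gas phase, raises the barrier, counted from the minimum at the reactant end of the path, by 3.2 kcal/mol.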